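Here is `CCN(CC)c1ccc(C#N)c2c1c[c:7](C)[c:4](-[c:6]1[c:1](OC)cc(COC)c[c:3]1[O:5]C)[n:2]2`, compound P. Start at its diethylamino group and walk across the fused quinoline rings, past the cyano group, until you reach C4, the carbon beside ring nitrogen N2; from there C6-C4 leads to a benzene ring with a methoxymethyl arm on its far edge.

The energies and coordinates were taken from OrbMol v2, which is a neural network potential.

Now read the atoms that flank this bond. Around C6-C4 of compound P, C7 bears a methyl group, N2 is bare, C3 bears a methoxy group and C1 bears a methoxy group.

Next comes `Cc1cc[c:12](C)[c:8](-[n:10]2[c:14]([CH:11](C)C)cc(-c3ccc(-c4ccc(C(=O)O)cc4)[nH]3)[n:15]2)[cH:9]1`, compound Q. Begin at its carboxylic acid, pass through a benzene ring and then a pyrrole ring, and enter the pyrazole ring that holds N10; from there N10-C8 leads to a benzene ring with methyl groups. Around N10-C8 of compound Q, C12 bears a methyl group, C9 bears a hydrogen, C14 bears a branched alkyl carbon and N15 is bare.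

Last comes `Cc1ccc2n(c1)[c:21](NCc1ccccc1)[c:16](-[c:19]1[cH:17]ccc[c:20]1[CH3:18])[n:22]2`, compound R. Begin at the methyl group on the fused imidazopyridine, cross the ring-fusion nitrogen to C21, and step on to C16, where C19-C16 leads out to a benzene ring. A benzyl group sits at the end of the amine arm on C21. Next to the axis of compound R, C21 bears a nitrogen substituent, N22 is bare, C20 bears a methyl group and C17 bears a hydrogen.

Together these drawings make one family of motions. Each shows a biaryl-type turn through the plane.

Watch the methoxy-bearing ring of compound P go first. At the transition state C3 of compound P faces N2 and C1 faces C7. The twist about C6-C4 of compound P moves from about 75° through 8° in the transition structure to about 70°. At the saddle point, where C3 of compound P meets N2, O5···N2 is down to 2.46 Å. The group joined through C3-O5 of compound P turns as well.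

Then follow the pyrazole ring of compound Q as it swings past its benzene partner. At the saddle point C14 of compound Q faces C9 and N15 faces C12. The angle between the two ring planes of compound Q moves from about 70° through 1° at the saddle point to about 80°. At the saddle point, where C14 of compound Q meets C9, H11···H9 is down to 1.79 Å.

Finally follow the methyl-bearing ring of compound R as it sweeps past the imidazole ring. At the transition state C20 of compound R faces N22 and C17 faces C21. The twist about C19-C16 of compound R is about 50° at the start, 1° in the transition structure and about 65° at the end. At the transition state, where C20 of compound R meets N22, H18···N22 is down to 2.53 Å.

That brings us to your question: how do the barriers rank?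

The scale is gas-phase electronic energy, from the first minimum.

The list opens with a climb of 24.0 kcal/mol to the saddle point for compound P, and then comes a saddle point 11.3 kcal/mol above the start for compound Q. The list closes with a 5.5 kcal/mol barrier for compound R.

One starting conformer of each molecule was followed.

Now lay the figures side by side.

The barriers rise in the order compound R, compound Q, compound P.

Keep the full drawings in view as you read that order: the diethylamino group, the acid end and the benzyl group all belong to these molecules.

The molecules differ in more than the groups next to the axis.

The end points deserve a look too. End minus start of compound P is 0.6 kcal/mol, too little to call one the lower. End minus start of compound Q is 0.4 kcal/mol, too little to call one the lower. Counted from the start, the final form of compound R is 1.8 kcal/mol higher.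

A single saddle point was found in each molecule, and more may exist.

The computation finds a reference behind it as well.

The potential was fitted to ωB97M-V/def2-TZVPD.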